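In `CC(=O)O/[C:7]([CH:3]=[O:1])=[C:4](\C)[CH3:5]>>CC(=O)O/[C:7](=[CH:3]/[OH:1])[C:4](C)=[CH2:5]` one bond has to be made and one has to be broken: H5-O1 forms and H5-C5 breaks. As drawn, from left to right, this step is a [1,5] sigmatropic shift of hydrogen from a methyl group, cis to the carbonyl group, to the oxygen of an enone or enal, giving a dienol. Read along the chain of atoms and the job is clear. C5 is a methyl carbon on C4, C4 is double-bonded to C7, C7 carries the acetoxy group and C3, and C3 is the aldehyde carbon with O1 on it. H5 leaves one end of this chain and arrives at the other. The double bonds have to shift to make that work: C5-C4 rises to a double bond, C7-C3 rises to a double bond, C4-C7 drops to a single bond and C3-O1 drops to a single bond. The acetoxy group and the second methyl group on C4 stand the same on both sides of the arrow.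

Three things stay open from the drawing. How high is the barrier for carrying H5 from C5 to O1? How much energy separates the two sides? And how far does each figure differ from one level of theory to another? The saddle point and the minima on both sides were optimised at B3LYP-D3(BJ)/def2-SVP, and every other level here is a single point on those structures.

For what comes next, unless something else is named, an energy here is an electronic energy at B3LYP-D3(BJ)/def2-SVP in the gas phase, and a barrier is counted from the reactant at its lowest located minimum. Carrying H5 across costs a barrier of 29.0 kcal/mol in electronic energy above the reactant at its lowest located minimum at B3LYP-D3(BJ)/def2-SVP in the gas phase. The step as a whole carries a reaction energy of 13.4 kcal/mol in electronic energy between the separate, relaxed molecules of the two sides at B3LYP-D3(BJ)/def2-SVP in the gas phase.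

Now take the dispersion term away and keep the structures. That single point has a barrier of 29.5 kcal/mol in electronic energy above the reactant at its lowest located minimum at B3LYP/def2-SVP//B3LYP-D3(BJ)/def2-SVP in the gas phase. Its figure for the step as a whole is a reaction energy of 14.0 kcal/mol in electronic energy between the separate, relaxed molecules of the two sides at B3LYP/def2-SVP//B3LYP-D3(BJ)/def2-SVP in the gas phase. At B3LYP-D3(BJ)/def2-SVP, in electronic energy, the D3(BJ) dispersion term moves the barrier, counted from the reactant at its lowest located minimum, by 0.5 kcal/mol, which counts as about the same.

Next on the same structures is M06-2X/6-31G(d). The hydrogen move there costs a barrier of 33.9 kcal/mol in electronic energy above the reactant at its lowest located minimum at M06-2X/6-31G(d)//B3LYP-D3(BJ)/def2-SVP in the gas phase. The two sides are separated by a reaction energy of 15.2 kcal/mol in electronic energy between the separate, relaxed molecules of the two sides at M06-2X/6-31G(d)//B3LYP-D3(BJ)/def2-SVP in the gas phase. Set against B3LYP-D3(BJ)/def2-SVP, M06-2X/6-31G(d)//B3LYP-D3(BJ)/def2-SVP raises the barrier, counted from the reactant at its lowest located minimum, by 4.9 kcal/mol, both in electronic energy in the gas phase.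

The final single point is ωB97X-D/def2-TZVP. Carrying H5 across there costs a barrier of 32.5 kcal/mol in electronic energy above the reactant at its lowest located minimum at ωB97X-D/def2-TZVP//B3LYP-D3(BJ)/def2-SVP in the gas phase. The two sides are separated by a reaction energy of 13.4 kcal/mol in electronic energy between the separate, relaxed molecules of the two sides at ωB97X-D/def2-TZVP//B3LYP-D3(BJ)/def2-SVP in the gas phase. Set against B3LYP-D3(BJ)/def2-SVP, ωB97X-D/def2-TZVP//B3LYP-D3(BJ)/def2-SVP raises the barrier, counted from the reactant at its lowest located minimum, by 3.5 kcal/mol, both in electronic energy in the gas phase.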